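The ring of six atoms in which the bonds change is assembled from two molecules in `Cl[C:4]([CH:2]=[CH2:3])=[CH2:7].O=C1C[C:9](=[CH2:8])C(=O)O1>>O=C1C[C@:9]2(C(=O)O1)[CH2:7][C:4](Cl)=[CH:2][CH2:3][CH2:8]2`: C7, C4, C2 and C3 of the diene, and C8 and C9 of the dienophile. The diene is an open chain of four carbons with methylene ends at C3 and C7; chlorine sits on the inner carbon C4, and hydrogen on the inner carbon C2. The dienophile is itaconic anhydride, a five-membered ring of four carbons and one oxygen that holds two carbonyl groups. C9 is a ring atom, bonded to one carbonyl carbon and to a ring methylene, and the methylene C8 stands outside the ring, doubly bonded to C9. The transition state is exo: the carbonyl group in the dienophile's ring, next to C9, points away from the diene's two inner carbons, C2 and C4. Two bonds form, C3-C8 between two methylene ends and C7-C9 between the other diene end and the ring atom. C3-C2, C4-C7 and C8-C9 each drop to a single bond, and C2-C4 rises to a double bond. In the new six-membered ring, C4 bears chlorine on that double bond, and C9 now bears four carbons.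

The numbers of 50 reactions of our own computing, each, as drawn, a Diels-Alder reaction, stand together on a card (a summary in numbers, counted over reactions of one class) of this reaction's class; all of them pair itaconic anhydride or a monosubstituted alkene with a 1-substituted or 2-substituted open-chain diene, or a 1,1-disubstituted alkene with a 2-substituted one; of each the card counts the path that puts the dienophile's carbonyl group on its double bond exo (away from the diene's inner carbons) and places the carbon that bears it 1,3 to the diene's substituted carbon on the new ring. Energies are electronic energies at ωB97M-V/def2-TZVP//B3LYP-D3(BJ)/def2-SVP in the gas phase; a barrier counts from the separated molecules. On the card the middle eight tenths of the barriers run from 15.3 kcal/mol to 22.0 kcal/mol, around a median of 16.7 kcal/mol. The card checks itself: one member is left out and estimated by the median of the rest, and so each in turn; the mean miss is 2.0 kcal/mol, and for 72% of the members the estimate comes within two kcal/mol. Estimated from the other members alone, this reaction's barrier is 16.7 kcal/mol. This reaction's barrier from the calculation itself is 16.8 kcal/mol. The range of eight in ten of the card's barriers has this one inside it. Estimate and calculation lie 0.1 kcal/mol apart, the estimate too low; on the mean the card errs by 2.0 kcal/mol, so this miss is the smaller. For the two forming bonds the card keeps two counts: one of the shorter and one of the longer in each reaction; at the saddle point, the shorter forming bond (C3-C8 here) measures 2.05 Å to 2.13 Å in eight of ten of the card's reactions, 2.10 Å by the card's estimate and 2.10 Å in the calculation; the longer forming bond (C7-C9 here) measures 2.39 Å to 2.50 Å in eight of ten of the card's reactions, 2.45 Å by the card's estimate and 2.47 Å in the calculation.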